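`Cl[C:2]#[N+:1][O-:3].CC(=O)[C:5]1=[CH:9]CCCC1`

Two new bonds have to be made: C2-C5 forms and O3-C9 forms. Nothing has to be cut outright. The partners are `Cl[C:2]#[N+:1][O-:3]`, a chain of three atoms O3, N1 and C2 with a chlorine on C2, and `CC(=O)[C:5]1=[CH:9]CCCC1`, a six-membered carbocycle whose ring double bond joins C5 and C9, with an acetyl group on C5.

What becomes of the multiple bonds? In the drawn product `CC(=O)[C@:5]12CCCC[C@H:9]1[O:3][N:1]=[C:2]2Cl` the triple bond C2-N1 drops to a double bond, and C5-C9 drops to a single bond. C5 ends up bonded to four carbon atoms, C9 keeps its hydrogen, and the new heterocycle shares the C5-C9 edge with the carbocycle.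

Which atoms take part at the saddle point? C2, N1, O3, C9 and C5: the reacting atoms form a ring of five atoms there, and the acetyl carbonyl group is s-trans to the C5-C9 double bond. The saddle point and the minima on both sides were optimised at B3LYP-D3(BJ)/def2-SVP in the gas phase; each further level is a single point on those structures.

How high is the climb from the two free molecules? A convention is needed for that: unless something else is named, an energy here is an electronic energy at B3LYP-D3(BJ)/def2-SVP in the gas phase, and a barrier is counted from the separated molecules. The geometry's own level yields a barrier of 2.6 kcal/mol in electronic energy above the separated molecules at B3LYP-D3(BJ)/def2-SVP in the gas phase. And what is set free once both bonds are closed? The answer is a -50.0 kcal/mol reaction energy in electronic energy between the separate, relaxed molecules of the two sides at B3LYP-D3(BJ)/def2-SVP in the gas phase.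

What does the related level with another basis set make of the same step? The single points return a barrier of 11.0 kcal/mol in electronic energy above the separated molecules at B3LYP/6-31G(d)//B3LYP-D3(BJ)/def2-SVP in the gas phase. Set against the starting level, in electronic energy in the gas phase, the change from B3LYP-D3(BJ)/def2-SVP to B3LYP/6-31G(d)//B3LYP-D3(BJ)/def2-SVP raises the barrier, counted from the separated molecules, by 8.4 kcal/mol. For the two sides of the step they return a -44.1 kcal/mol reaction energy in electronic energy between the separate, relaxed molecules of the two sides at B3LYP/6-31G(d)//B3LYP-D3(BJ)/def2-SVP in the gas phase.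

Next in line is the level that keeps the basis set of the geometry. Here the step has a barrier of 3.6 kcal/mol in electronic energy above the separated molecules at PBE0-D3(BJ)/def2-SVP//B3LYP-D3(BJ)/def2-SVP in the gas phase. Its companion number is a -56.1 kcal/mol reaction energy in electronic energy between the separate, relaxed molecules of the two sides at PBE0-D3(BJ)/def2-SVP//B3LYP-D3(BJ)/def2-SVP in the gas phase.

What about the remaining level? It assigns the step a barrier of 7.8 kcal/mol in electronic energy above the separated molecules at ωB97X-D/6-311+G(d,p)//B3LYP-D3(BJ)/def2-SVP in the gas phase, along with a -54.9 kcal/mol reaction energy in electronic energy between the separate, relaxed molecules of the two sides at ωB97X-D/6-311+G(d,p)//B3LYP-D3(BJ)/def2-SVP in the gas phase. Against the level of the geometry, in electronic energy in the gas phase, the change from B3LYP-D3(BJ)/def2-SVP to ωB97X-D/6-311+G(d,p)//B3LYP-D3(BJ)/def2-SVP raises the barrier, counted from the separated molecules, by 5.2 kcal/mol.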